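How far along its path does the saddle point of the step `C[c:7]1[n:9][cH:4][cH:11][n:1][n:8]1.C[C:6](C1CC1)=[CH2:3]>>C[C@:7]12[N:9]=[CH:4][C@H:11]([N:1]=[N:8]1)[C@@:6](C)(C1CC1)[CH2:3]2` lie, and how does that place go with the reaction energy, inside the class of this step and from class to class?

Two bonds have to be made, C7-C3 and C11-C6, and none of the bonds as drawn has to be broken; seven others change in order. C7-C3 joins a ring carbon to the methylene end of the alkene, and C11-C6 joins a second ring carbon to the substituted end of the alkene.

As drawn, from left to right, this step is a Diels-Alder reaction of an azine with an alkene.

The azine is `C[c:7]1[n:9][cH:4][cH:11][n:1][n:8]1`, a six-membered ring of three nitrogen and three carbon atoms. Going round it from C7, the atoms run N9, C4, C11, N1, N8 and back to C7, so N8 and N1 are the adjacent pair of nitrogens and N9 stands between C7 and C4. C7 and C11 lie opposite each other in the ring, with N9 and C4 on one side and N8 and N1 on the other. C7 bears a methyl group and has the two ring nitrogens N9 and N8 as neighbours. C11 bears a hydrogen and has N1 and C4 as neighbours, and C4 bears a hydrogen as well.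

The alkene is `[CH2:3]=[C:6](C)C1CC1`. C3 is its methylene end, with two hydrogens. C6 is its other end and bears a methyl group and a cyclopropyl group. The three carbons of that cyclopropyl ring carry no labels, and none of its bonds changes. The methyl-bearing ring carbon C7 thus meets the methylene end C3, and the hydrogen-bearing ring carbon C11 meets C6, the alkene carbon with the two groups.

In the product `C[C@:7]12[CH2:3][C@:6](C)(C3CC3)[C@H:11]([CH:4]=[N:9]1)[N:1]=[N:8]2`, C7 and C11 are bridgeheads joined by three bridges of two atoms each: N9 and C4, N8 and N1, C3 and C6. C3-C6 drops to a single bond. In the former ring, C7-N8, N1-C11, C7-N9 and C4-C11 each drop to a single bond. N8-N1 rises to a double bond, and N9-C4 rises to a double bond. C11 keeps its hydrogen, C4 keeps its hydrogen, and C3 keeps its two.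

How far a bond has come means the share that it has made of its change in Wiberg bond order between the path's two ends; energies are electronic, at B3LYP-D3(BJ)/def2-SVP, in the gas phase, counted from the complex of the two partners. This step's barrier is 23.1 kcal/mol and its reaction energy -5.7 kcal/mol. The saddle point in numbers: C7-C3 2.05 Å (bond order 0.45) and C11-C6 2.22 Å (bond order 0.34). At the saddle point the two forming bonds have come 43% of their way on the mean; its class, 210 steps computed alike, has a median of 42%, with eight of ten from 39% to 44%: this step lies at the upper edge of that span. Of these steps the half with a reaction energy of -7.0 kcal/mol or under has its saddle points at a median of 41%, the other half at 43%: in this class the bonds have come less far at the saddle points of the more downhill steps; this step is of the less downhill half. The 87 classes computed alike, cut in three by their median reaction energies: in the most downhill third (-107.9 kcal/mol to -31.5 kcal/mol) the classes' saddle points lie at a median of 27%, in the middle third at 39%, in the third at the uphill end (-9.5 kcal/mol to +39.7 kcal/mol) at 51%; this step's class, at -7.0 kcal/mol, is of the last third; for related steps textbooks know this direction, the more downhill the earlier the saddle point, as the Hammond postulate. For steps of this kind the more reliable ωB97M-V/def2-TZVP puts the reaction energy about 6 kcal/mol lower than B3LYP-D3(BJ)/def2-SVP does, which would make it about -12 kcal/mol for this step. At ωB97M-V/def2-TZVP the median reaction energy for this step's class would be about -13 kcal/mol in place of -7.0 kcal/mol.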